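A methyl group and a formyl group share one ring carbon, and the ring carbon beside it carries a phenoxy group: that is what a synthetic chemist reads first from the left side of `C[C@:7]1([CH:2]=O)[CH:5]=[CH:1][CH:3]=[C:6]1Oc1ccccc1>>C[C:7]1=[C:6](Oc2ccccc2)[CH:3]=[CH:1][C@@H:5]1[CH:2]=O`. The ring has five carbon atoms on both sides of the arrow. As drawn, from left to right, this step is a [1,5]-sigmatropic shift of an acyl group around a cyclopentadiene ring.

Now the atoms, starting with the left side, `C[C@:7]1([CH:2]=O)[CH:5]=[CH:1][CH:3]=[C:6]1Oc1ccccc1`. C7 is the ring carbon with four carbon neighbours: the methyl carbon, the formyl carbon C2, and the ring atoms C5 and C6. It carries no hydrogen, and it is drawn as a stereocentre. C6 stands on one side of C7, bears the phenoxy oxygen and is joined to C3 by a double bond. C5 stands on the other side of C7, carries one hydrogen and is joined to C1 by a double bond. C1 and C3 each carry one hydrogen, and a single bond links them. C2 holds its own hydrogen and its oxygen, and its one remaining bond goes to C7.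

On the right side, `C[C:7]1=[C:6](Oc2ccccc2)[CH:3]=[CH:1][C@@H:5]1[CH:2]=O`, the formyl group sits on C5. C2-C5 forms and C2-C7 breaks, so the formyl group has moved from the ring carbon with the methyl group to the neighbouring ring carbon with a hydrogen. The ring bonds change with it. C7-C6 rises to a double bond and C1-C3 rises to a double bond, while C5-C1 drops to a single bond and C3-C6 drops to a single bond.

The other groups stay where they were. The methyl group is still on C7, the phenoxy group is still on C6, and the hydrogen is still on C5. The drawn product therefore has its two substituted ring carbons, C7 and C6, joined by a double bond. C5 now has the hydrogen, the formyl group and the ring atoms C1 and C7 as its neighbours, and it is the drawn stereocentre on this side. How far have C2-C5 and C2-C7 come at the saddle point of this shift?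

Energies are electronic, at B3LYP-D3(BJ)/def2-SVP in the gas phase, counted from the minimum at the reactant end of the path; how far a bond has come means the share made of its change in Wiberg bond order between the path's two ends. 14.7 kcal/mol is the barrier, -1.4 kcal/mol the reaction energy. The saddle point has C2-C5 at 1.82 Å (bond order 0.48) and C2-C7 at 1.82 Å (bond order 0.48). The 97 steps of its class, computed alike, have a median of 50% for how far the two forming and breaking bonds have come at the saddle point, and eight of ten lie between 48% and 52%; here it is 49% on the mean: this step lies at the lower edge of that span, within a point of its end. These steps split at their median reaction energy, -1.7 kcal/mol: the half with the lower reaction energies has its saddle points at a median of 49%, the other half at 50%: within a point of each other: in this class the two halves do not part; this step is of the half with the higher reaction energies. From class to class: of the 116 classes computed alike, the third whose median reaction energies are the most downhill (-107.7 kcal/mol to -31.9 kcal/mol) has its classes' saddle points at a median of 27%, the middle third 40%, the third at the uphill end (-6.0 kcal/mol to +37.8 kcal/mol) 51%; this step's class, at -1.7 kcal/mol, is of the last third; for related steps textbooks know this direction, the more downhill the earlier the saddle point, as the Hammond postulate. A next step of this step's class has 2 points to allow for around the class's median: eight of ten or more of its steps keep within that.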